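`[CH2:5]=[N+:1]=[N-:4].CC(=O)c1ccc([C:6]#[C:8]C)cc1`

Let us put on the board the ring of five atoms in which the bonds change: C5, N1, N4, C6 and C8. They come from this reaction: `[CH2:5]=[N+:1]=[N-:4].CC(=O)c1ccc([C:6]#[C:8]C)cc1>>CC(=O)c1ccc([C:6]2=[C:8](C)[CH2:5][N:1]=[N:4]2)cc1`. The step drawn here, read from left to right, is a 1,3-dipolar cycloaddition of a diazo compound to an alkyne.

On the left, the diazo compound has its methylene carbon C5 joined to N1, and N1 joined to the terminal N4; N1 carries the plus charge and N4 the minus charge. In the alkyne, C6 bears the benzene ring with its acetyl group and C8 bears a methyl group. Two bonds form, C5-C8 and N4-C6, and C5-N1 drops to a single bond. On the right stands a neutral ring, with one double bond between C6 and C8 and another between N1 and N4.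

Now our questions. How high is the barrier of this step? And when a colleague quotes another figure for the same saddle point, what exactly has been changed?

We need a common language here: unless the sentence names something else, read every energy as electronic energy at ωB97M-V/def2-TZVP on geometries from B3LYP-D3(BJ)/def2-SVP in the gas phase and every barrier as measured from the complex of the two partners. On that footing, the step has a barrier of 22.2 kcal/mol in electronic energy above the complex of the two partners at ωB97M-V/def2-TZVP//B3LYP-D3(BJ)/def2-SVP in the gas phase.

Let us now walk through the kinds of energy. With zero-point energy included, we write a barrier of 23.0 kcal/mol in electronic energy with zero-point energy above the complex of the two partners at ωB97M-V/def2-TZVP//B3LYP-D3(BJ)/def2-SVP in the gas phase. The enthalpy of activation is the heat that has to go in, at constant pressure, to carry the starting minimum up to the saddle point. The next entry on the board is a barrier of 21.7 kcal/mol in enthalpy above the complex of the two partners at ωB97M-V/def2-TZVP//B3LYP-D3(BJ)/def2-SVP in the gas phase. Free energy brings a barrier of 26.8 kcal/mol in free energy (harmonic, 1 atm) above the complex of the two partners at ωB97M-V/def2-TZVP//B3LYP-D3(BJ)/def2-SVP in the gas phase. Treating the low modes gives a barrier of 25.0 kcal/mol in free energy (low modes after Grimme, 1 atm) above the complex of the two partners at ωB97M-V/def2-TZVP//B3LYP-D3(BJ)/def2-SVP in the gas phase. The standard state comes next, with a barrier of 26.8 kcal/mol in free energy (harmonic, 1 M) above the complex of the two partners at ωB97M-V/def2-TZVP//B3LYP-D3(BJ)/def2-SVP in the gas phase and a barrier of 25.0 kcal/mol in free energy (low modes after Grimme, 1 M) above the complex of the two partners at ωB97M-V/def2-TZVP//B3LYP-D3(BJ)/def2-SVP in the gas phase.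

Now we keep the structures and change the method. Level after level on the same structures (the saddle point and the minima on both sides, from B3LYP-D3(BJ)/def2-SVP), the barrier in electronic energy above the complex of the two partners in the gas phase reads 19.6 kcal/mol at B3LYP-D3(BJ)/def2-SVP, 22.0 kcal/mol at M06-2X/6-311+G(d,p), 18.5 kcal/mol at PBE0-D3(BJ)/def2-SVP, 23.7 kcal/mol at ωB97X-D/def2-TZVP and 22.2 kcal/mol at ωB97M-V/def2-TZVP. Taking these one at a time, in electronic energy in the gas phase, the change from B3LYP-D3(BJ)/def2-SVP to M06-2X/6-311+G(d,p)//B3LYP-D3(BJ)/def2-SVP raises the barrier, counted from the complex of the two partners, by 2.4 kcal/mol. Next on the board, in electronic energy in the gas phase, the change from B3LYP-D3(BJ)/def2-SVP to PBE0-D3(BJ)/def2-SVP//B3LYP-D3(BJ)/def2-SVP lowers the barrier, counted from the complex of the two partners, by 1.1 kcal/mol. For the last comparison, in electronic energy in the gas phase, the change from B3LYP-D3(BJ)/def2-SVP to ωB97X-D/def2-TZVP//B3LYP-D3(BJ)/def2-SVP raises the barrier, counted from the complex of the two partners, by 4.1 kcal/mol.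

Where does the step lead? It has a reaction energy of -47.8 kcal/mol in electronic energy between the minima at the two ends of the path at B3LYP-D3(BJ)/def2-SVP in the gas phase. It also has a reaction energy of -51.4 kcal/mol in electronic energy between the minima at the two ends of the path at ωB97M-V/def2-TZVP//B3LYP-D3(BJ)/def2-SVP in the gas phase.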